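`c1ccc([C:2]#[N+:5][S-:9])cc1.C/[CH:1]=[CH:8]\c1ccoc1`

The nitrile carbon C2 of `c1ccc([C:2]#[N+:5][S-:9])cc1` carries a phenyl group. Next to it stands N5, with a formal positive charge, and the terminal S9 carries a formal negative charge. In `C/[CH:1]=[CH:8]\c1ccoc1` the double bond joins C1, which bears a methyl group, to C8, which bears a furan ring, and the two groups are drawn cis across that bond. The step as drawn is `c1ccc([C:2]#[N+:5][S-:9])cc1.C/[CH:1]=[CH:8]\c1ccoc1>>C[C@H:1]1[S:9][N:5]=[C:2](c2ccccc2)[C@H:8]1c1ccoc1`.

As drawn, from left to right, this step is a 1,3-dipolar cycloaddition of a nitrile sulfide to an alkene.

Two bonds form, C2-C8 and S9-C1. C8-C1 drops to a single bond. C2-N5 is drawn as a triple bond on the left and as a double bond on the right. The phenyl group stays on C2, the methyl group on C1 and the furan ring on C8. The product `C[C@H]1SN=C(c2ccccc2)[C@H]1c1ccoc1` contains a new five-membered ring.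

What could one say about the energies from these structures alone? The forecaster reasoned that nitrile sulfides were high-energy, weakly bound dipoles. It expected the barrier to lie under that of the corresponding nitrile oxide. The cis-disubstituted alkene and the furan group were expected to add to that barrier. For the reaction energy, the forecaster reasoned that the pi bond of the alkene and the weak sulfur-nitrogen pi bonding would be exchanged for a carbon-carbon bond and a carbon-sulfur bond, but it mistook the pi bond that the dipole gives up, which as drawn belongs to C2-N5, not N5-S9. It expected the energy released to be large but smaller than for a nitrile oxide, since sulfur bonds should be weaker than oxygen bonds.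

The setting, unless another is named: electronic energy, ωB97M-V/def2-TZVP//B3LYP-D3(BJ)/def2-SVP, the gas phase, with a barrier measured from the separated molecules.

The calculation finds a barrier of 9.5 kcal/mol at ωB97M-V/def2-TZVP//B3LYP-D3(BJ)/def2-SVP in the gas phase, in electronic energy, above the separated molecules.

The blind forecast of 14.0 kcal/mol for the barrier in electronic energy above the separated molecules at ωB97M-V/def2-TZVP//B3LYP-D3(BJ)/def2-SVP in the gas phase turned out 4.5 kcal/mol too high.

That figure belongs to one level, and the same structures can be carried to others. Keeping the structures of the saddle point and of the minima on both sides as B3LYP-D3(BJ)/def2-SVP gave them, the barrier in electronic energy above the separated molecules in the gas phase is 6.3 kcal/mol at B3LYP-D3(BJ)/def2-SVP, 20.1 kcal/mol at B3LYP/6-31G(d), 10.5 kcal/mol at M06-2X/6-31G(d), 10.7 kcal/mol at ωB97X-D/6-311+G(d,p) and 9.5 kcal/mol at ωB97M-V/def2-TZVP.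

Each of these levels can also be set against the one that supplied the geometries. With B3LYP-D3(BJ)/def2-SVP as the reference, B3LYP/6-31G(d)//B3LYP-D3(BJ)/def2-SVP gives a barrier, counted from the separated molecules, that is 13.8 kcal/mol higher, in electronic energy in the gas phase. Next, with B3LYP-D3(BJ)/def2-SVP as the reference, M06-2X/6-31G(d)//B3LYP-D3(BJ)/def2-SVP gives a barrier, counted from the separated molecules, that is 4.2 kcal/mol higher, in electronic energy in the gas phase. In the same comparison, with B3LYP-D3(BJ)/def2-SVP as the reference, ωB97X-D/6-311+G(d,p)//B3LYP-D3(BJ)/def2-SVP gives a barrier, counted from the separated molecules, that is 4.4 kcal/mol higher, in electronic energy in the gas phase.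

Four continuum treatments of the medium come last. The barrier, counted from the separated molecules, rises by 2.4 kcal/mol on the way from the gas phase into a conductor-like polarizable continuum model of acetonitrile, at B3LYP-D3(BJ)/def2-SVP, in electronic energy. Alongside it, the barrier, counted from the separated molecules, rises by 3.3 kcal/mol on the way from the gas phase into the SMD (solvation model based on density) continuum model of acetonitrile, at B3LYP-D3(BJ)/def2-SVP, in electronic energy. Of the two remaining treatments, the barrier, counted from the separated molecules, rises by 1.2 kcal/mol on the way from the gas phase into a conductor-like polarizable continuum model of toluene, at B3LYP-D3(BJ)/def2-SVP, in electronic energy. And the barrier, counted from the separated molecules, rises by 3.2 kcal/mol on the way from the gas phase into the SMD (solvation model based on density) continuum model of toluene, at B3LYP-D3(BJ)/def2-SVP, in electronic energy.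

Where does the step lead? The path has a reaction energy of -30.8 kcal/mol at B3LYP-D3(BJ)/def2-SVP in the gas phase, in electronic energy, between the minima at the two ends of the path. The same path also has a reaction energy of -41.8 kcal/mol at ωB97M-V/def2-TZVP//B3LYP-D3(BJ)/def2-SVP in the gas phase, in electronic energy, between the minima at the two ends of the path. The step has a reaction energy of -50.7 kcal/mol at ωB97M-V/def2-TZVP//B3LYP-D3(BJ)/def2-SVP in the gas phase, in electronic energy, between the separate, relaxed molecules of the two sides.

The blind forecast of -38.0 kcal/mol for the reaction energy in electronic energy between the separate, relaxed molecules of the two sides at ωB97M-V/def2-TZVP//B3LYP-D3(BJ)/def2-SVP in the gas phase turned out 12.7 kcal/mol too high.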